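How much does the barrier for this ring fragmentation move when the group at the para position of the phenyl ring changes?

Let us start with the drawings and leave the energies for later. Take the ethyl member, `CCc1cc[c:2](-[c:6]2[n:7][o:9][c:8](=O)[o:1]2)cc1`. Its ring holds five atoms: C6, N7, O9, C8 and O1. Outside that ring, C8 bears a doubly bonded oxygen, and C6 bears the phenyl ring through the carbon C2. The neighbours of C6 are therefore C2, N7 and O1, and C2 is the one phenyl carbon that touches the reacting atoms.

The whole change is written `CCc1cc[c:2](-[c:6]2[n:7][o:9][c:8](=O)[o:1]2)cc1>>CCc1cc[c:2]([N:7]=[C:6]=[O:1])cc1.O=[C:8]=[O:9]`. C2-N7 forms, and C2-C6, N7-O9 and C8-O1 break, so one bond forms and three break. The phenyl group ends up on N7, C6 keeps O1 and N7 as an isocyanate, and C8 leaves with O9 and its outer oxygen as carbon dioxide.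

All four members share this change. They differ in one place, the group para to C2, and that group touches none of the reacting atoms. The ethyl member and the isopropyl member, `CC(C)c1ccc(-c2noc(=O)o2)cc1`, attach a plain alkyl carbon there. The difluoromethyl member, `O=c1onc(-c2ccc(C(F)F)cc2)o1`, also attaches a carbon, one that bears two fluorines. The ethoxy member, `CCOc1ccc(-c2noc(=O)o2)cc1`, attaches an oxygen there. Three members thus join through carbon and one through oxygen.

The forecaster reasoned from the structures that C2 would carry partial positive charge as it bridged C6 and N7. It reasoned that groups pushing density toward C2 should lower the barrier, and that groups pulling density away should raise it. The forecaster expected that the ethoxy group would feed density straight into the migrating position and give the lowest barrier. The forecaster thought that isopropyl and ethyl would lie close together in the middle, with isopropyl slightly below ethyl. It judged that the difluoromethyl group would drain density from the ring and give the highest barrier. The expected order would run ethoxy, isopropyl, ethyl, difluoromethyl, following donor strength at the para position.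

Now we can turn to energies. For everything below, energies are given in electronic energy at ωB97M-V/def2-TZVP//B3LYP-D3(BJ)/def2-SVP in the gas phase, unless something else is named, and a barrier is counted from the reactant at its lowest located minimum.

The four barriers come next. The blind forecast that the barriers would rise in the order the ethoxy member, the isopropyl member, the ethyl member and the difluoromethyl member stays open: the calculation does not settle it: in rising order of the barrier in electronic energy above the reactant at its lowest located minimum at ωB97M-V/def2-TZVP//B3LYP-D3(BJ)/def2-SVP in the gas phase: the ethoxy member, 44.7 kcal/mol, and the ethyl member, 45.0 kcal/mol, and the isopropyl member, 45.0 kcal/mol, and the difluoromethyl member, 45.1 kcal/mol, about the same. The spread across the series comes to a range of 0.4 kcal/mol between the lowest and the highest value of the barrier in electronic energy above the reactant at its lowest located minimum at ωB97M-V/def2-TZVP//B3LYP-D3(BJ)/def2-SVP in the gas phase in the series. Beside it stands a range of 1.1 kcal/mol between the lowest and the highest value of the barrier in electronic energy above the reactant at its lowest located minimum at B3LYP-D3(BJ)/def2-SVP in the gas phase in the series.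

What about the energy of the whole reaction, from the ring to the isocyanate and carbon dioxide? In rising order of the reaction energy in electronic energy between the separate, relaxed molecules of the two sides at ωB97M-V/def2-TZVP//B3LYP-D3(BJ)/def2-SVP in the gas phase: the difluoromethyl member, -38.7 kcal/mol; the ethyl member, -37.2 kcal/mol, and the isopropyl member, -37.1 kcal/mol, and the ethoxy member, -36.9 kcal/mol, about the same.

Next, look inside the saddle point, at C8-O1, one of the ring bonds that break. In rising order of the length of C8-O1 at the transition state: the ethoxy member, 1.98 Å; the ethyl member, 2.05 Å, and the isopropyl member, 2.06 Å, about the same; the difluoromethyl member, 2.14 Å. And N7-O9, the other ring bond that breaks? The calculation has an N7-O9 distance of 1.95 Å at the transition state of the ethyl member, an N7-O9 distance of 1.93 Å at the transition state of the difluoromethyl member and an N7-O9 distance of 1.97 Å at the transition state of the ethoxy member. The isopropyl member completes the set with an N7-O9 distance of 1.95 Å at the transition state of the isopropyl member.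

Bond orders and charges need a convention of their own: the charges are IAO charges and the bond orders are of Wiberg's kind, in the IAO basis, at B3LYP-D3(BJ)/def2-SVP. Back at the ring bond to O1, C8-O1 stands at 75% of its change in bond order at the transition state of the ethyl member, and C8-O1 stands at 81% of its change in bond order at the transition state of the difluoromethyl member. For the remaining two, C8-O1 stands at 71% of its change in bond order at the transition state of the ethoxy member, and C8-O1 stands at 76% of its change in bond order at the transition state of the isopropyl member. O1 is the ring atom at one end of that bond. Its charge stands at -0.45 e on O1 at the transition state of the ethyl member, -0.47 e on O1 at the transition state of the difluoromethyl member and -0.45 e on O1 at the transition state of the ethoxy member. The isopropyl member has -0.46 e on O1 at the transition state of the isopropyl member.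

Now compare the two ring bonds of the ethoxy member. C8-O1 and N7-O9 are about equally far along at the transition state of the ethoxy member. On the phenyl side of the ethyl member, at the transition state of the ethyl member, C2-C6 and C2-N7 are about equally far along. Set a ring bond against the phenyl bond in the difluoromethyl member, and N7-O9 is further along than C2-C6 at the transition state of the difluoromethyl member. Finally, for the place of the saddle point on the path, the transition state is central in all four members.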